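A: Start from `COC(OC)[C:8]([O:5][CH2:6][CH:2]=[CH2:1])=[CH2:3]`. On seeing it, the forecaster thought of one closed loop of reacting atoms, and it expected the bonds to reorganise without any intermediate.

B: Which bonds are we talking about, read off the drawing?

A: C3-C1 forms and O5-C6 breaks. C8-O5 rises to a double bond, and so does C6-C2. C3-C8 drops to a single bond, and C2-C1 does likewise. The product is `COC(OC)[C:8](=[O:5])[CH2:3][CH2:1][CH:2]=[CH2:6]`.

B: And the group on C8?

A: A carbon bearing two methoxy groups. The forecaster reasoned that its oxygens are one carbon removed from C8, so it expected only a slight effect on the barrier.

B: The saddle point asked about is the boat. How did that enter?

A: The forecaster argued that the ends of the reacting array would eclipse each other in a boat, so the boat should lie above the chair. It guessed a chair barrier for an unsubstituted system, and it expected a boat penalty to come on top of that.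

B: What about the look of the saddle point?

A: The forecaster pictured a fairly synchronous change, and it expected the breaking to run somewhat in front of the forming. The carbon-oxygen bond should therefore be clearly stretched, while the new carbon-carbon bond would still be long. Between reactant and product, the forecaster judged the position to be central.

B: Then the geometry. How long is the new bond in the optimised structure, a boat-shaped ring of six reacting atoms?

A: The saddle point has C3-C1 measuring 2.40 Å at the transition state, against C3-C1 measuring 1.53 Å at the product end of the path. The blind forecast of 2.22 Å for C3-C1 at the transition state is 0.18 Å shorter than the calculated value.

B: And the bond to oxygen?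

A: It starts as O5-C6 measuring 1.42 Å at the reactant end of the path, and the calculation finds O5-C6 measuring 1.95 Å at the transition state. On that distance, the forecast of 1.96 Å for O5-C6 is 0.01 Å longer than the calculated value and counts as a hit.

B: Is this a proper saddle point, and what moves in it?

A: It carries a single imaginary frequency of 422i cm-1. In that motion C3-C1 makes up 49% of the stretching of the two forming and breaking bonds in the imaginary mode, and O5-C6 makes up 51% of the stretching of the two forming and breaking bonds in the imaginary mode.

B: How far have the two bonds come?

A: A word on definitions: the charges are IAO charges and the bond orders are of Wiberg's kind, in the IAO basis, at B3LYP-D3(BJ)/def2-SVP. By that count C3-C1 has made 30% of its change in bond order at the transition state, and O5-C6 has made 57% of its change in bond order. Beyond that, on average the two forming and breaking bonds stand at 43% of their change in bond order.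

B: Where does that place the saddle point on the path?

A: The blind forecast that the transition state would be central holds: this is a central transition state.

B: Now the energies. On what footing?

A: For the convention, what follows is free energy (harmonic, 1 M) at M06-2X/def2-TZVP on geometries from B3LYP-D3(BJ)/def2-SVP in the gas phase wherever nothing else is named, with each barrier counted from the minimum at the reactant end of the path. The rearrangement comes with a reaction energy of -16.4 kcal/mol in free energy (harmonic, 1 M) between the minima at the two ends of the path at M06-2X/def2-TZVP//B3LYP-D3(BJ)/def2-SVP in the gas phase.

B: And the climb through the boat?

A: The computed path shows a barrier of 35.4 kcal/mol in free energy (harmonic, 1 M) above the minimum at the reactant end of the path at M06-2X/def2-TZVP//B3LYP-D3(BJ)/def2-SVP in the gas phase. As to this height, the blind forecast of 34.0 kcal/mol for the barrier in free energy (harmonic, 1 M) above the minimum at the reactant end of the path at M06-2X/def2-TZVP//B3LYP-D3(BJ)/def2-SVP in the gas phase lies 1.4 kcal/mol under the calculated value and counts as a hit.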